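Two computed reactions are set side by side: `O/N=[CH:7]\[C:6](=[O:9])[OH:13]>>[O+:9]#[C-:6].O/N=[CH:7]\[OH:13]`, the first reaction, and `C/C=[C:3](\[NH2:5])[NH:14][CH:10](O)[CH3:12]>>[H]/[O+]=[CH:10]/[NH:14]/[C:3](=C/C)[NH-:5].[CH4:12]`, the second reaction. They share no molecule, and each starts from one open-chain reactant.

The first reaction starts from `O/N=[CH:7]\[C:6](=[O:9])[OH:13]`, a carboxylic acid joined directly to an oxime. The carboxyl carbon C6 carries the carbonyl oxygen O9 and the hydroxyl oxygen O13, and its remaining bond goes to C7. C7 is the oxime carbon: it bears one hydrogen and a double bond to a nitrogen, which in turn carries a hydroxyl group of its own. That nitrogen and its hydroxyl group have no labels and stand unchanged on both sides of the arrow. Three bonds are redrawn. C6-C7 breaks, which detaches the carboxyl carbon from the oxime carbon. C6-O13 breaks, which frees the hydroxyl group from the carboxyl carbon. C7-O13 forms, which places that hydroxyl group on the oxime carbon. The net change is a shift of the hydroxyl group of O13 from C6 to C7, with C6 leaving the chain. O9 stays on C6, and the two atoms depart as carbon monoxide, `[O+:9]#[C-:6]`, drawn with a triple bond, a positive formal charge on O9 and a negative one on C6. The other product, `O/N=[CH:7]\[OH:13]`, keeps the oxime unit and now has a hydroxyl group on C7 where the carboxyl group stood. At the transition state three of the four named atoms, C6, C7 and O13, form a ring, and a bond that changes lies outside it. How high is the barrier of this extrusion in each kind of energy? All barriers here stand at ωB97M-V/def2-TZVP on geometries from B3LYP-D3(BJ)/def2-SVP in the gas phase; each barrier is counted from the minimum at the reactant end of the path. Zero-point and thermal terms come from the frequencies at B3LYP-D3(BJ)/def2-SVP, at 298.15 K. For the first reaction, in kcal/mol: 78.0 in electronic energy, 74.5 with zero-point energy, 74.8 as an enthalpy, 74.6 as a free energy (harmonic, 1 atm), 74.3 as a free energy (low modes after Grimme, 1 M).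

The second reaction starts from `C/C=[C:3](\[NH2:5])[NH:14][CH:10](O)[CH3:12]`. C3 is an alkene carbon whose double-bond partner bears a methyl group and a hydrogen. C3 carries two nitrogens. N5 belongs to an amino group, and H5 is one of its two hydrogens. N14 is a secondary amine nitrogen that links C3 to C10. C10 bears a hydrogen, a hydroxyl group and the methyl carbon C12. Here, too, three bonds are redrawn. C10-C12 breaks, which detaches the methyl group. N5-H5 breaks, which takes a hydrogen from the amino group. C12-H5 forms, which joins that hydrogen to the methyl carbon. C12 and H5 depart as methane, `[CH4:12]`. The remaining fragment, `[H]/[O+]=[CH:10]/[NH:14]/[C:3](=C/C)[NH-:5]`, keeps the chain from N5 through C3 and N14 to C10. It is drawn with a negative formal charge on N5 and with a positive formal charge on the oxygen at C10, which now holds a double bond to that carbon. What does the calculation find for the barrier of this loss of methane? The barrier of the second reaction, kind by kind, in kcal/mol: 77.5 (electronic energy), 71.5 (with zero-point energy), 71.7 (enthalpy), 71.0 (free energy, harmonic, 1 atm), 71.1 (free energy, low modes after Grimme, 1 M).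

Now the two side by side. By the bonds that change, one or more of the bonds that form or break in the second reaction end at a hydrogen atom, in the first reaction none does; both start from one molecule and end as more than one. The drawings show other points in common. In each, two bonds break and one forms, and a group passes from one atom to another while a one-carbon molecule departs. The departing molecule is carbon monoxide in the first reaction and methane in the second. The group that moves is a hydroxyl group in the first reaction and a single hydrogen atom in the second. The named atoms are carbon and oxygen in the first reaction; in the second they are carbon, nitrogen and hydrogen. Formal charges are drawn on the products of both: on carbon monoxide in the first reaction, on the fragment that retains the nitrogens in the second. The reactants also differ in size and in the groups they bear. What does zero-point energy do to each barrier? In the calculation, zero-point energy shifts the second reaction's barrier by -6.0 kcal/mol and the first reaction's by -3.5 kcal/mol; 2.5 kcal/mol lies between the two steps, and the lower one is the second reaction's. And the step from enthalpy to free energy? Going from enthalpy to free energy (harmonic, 1 atm) moves the first reaction's barrier by -0.2 kcal/mol and the second's by -0.7 kcal/mol: about the same step in both. How does each zero-point step stand among computed reactions of its own kind? -3.5 kcal/mol is the first reaction's zero-point step; the 4,051 computed reactions from one molecule with no hydrogen among the atoms whose bonds form or break have a median of -1.8 kcal/mol, with the first tenth at -3.3 kcal/mol and the last at -0.8 kcal/mol: it lies below the first. For its part, the second reaction's zero-point step, -6.0 kcal/mol, lies below the first tenth of the 2,900 computed reactions from one molecule with a hydrogen among the atoms whose bonds form or break: median -3.7 kcal/mol, first and last tenth -5.5 kcal/mol and -2.6 kcal/mol. A move of the standard state from 1 atm to 1 M changes neither free-energy barrier: one species goes in and one saddle point comes out in each reaction. The computed outcome is that the two barriers, within 1.0 kcal/mol of each other in electronic energy, lie 3.2 kcal/mol apart in free energy (low modes after Grimme, 1 M), the first reaction's the higher. In this pair, the zero-point step is the lower where a hydrogen is among the atoms whose bonds form or break, as in 82 of 100 pairs of this kind.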